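Which bonds are made and broken in `C[C:9]1=[CH:2][CH2:3][S:10](=O)(=O)[CH2:6][CH:4]=[C:7]1C=O>>C/[C:9]([CH:2]=[CH2:3])=[C:7](\C=O)[CH:4]=[CH2:6].O=[S:10]=O`, and what stands on each side of the arrow? C3-S10 and C6-S10 are the two bonds that break, and both belong to the one sulfur atom. The step drawn here, read from left to right, is a cheletropic loss of sulfur dioxide from a 2,7-dihydrothiepine 1,1-dioxide to a hexa-1,3,5-triene whose middle double bond is cis along the chain. In the triene that forms, the chain runs cis through the middle double bond, so the two other groups on that bond, one of them a methyl group, stand cis to each other; whether the bond is labelled E or Z depends only on the priority ranks of its groups. The reactant is a seven-membered ring of six carbons and one sulfur atom, with two carbon-carbon double bonds in the ring and two oxygens on the sulfur. S10 stands between the methylene carbons C3 and C6, each of which bears two hydrogens. C2 and C4, each with one hydrogen, are the neighbours of those two carbons. C9 carries a methyl group and C7 a formyl group, and these two ring carbons are joined to each other. On the product side stand two molecules: the open-chain triene and sulfur dioxide, in which S10 carries two oxygens. C3-C2, C9-C7 and C4-C6 each rise to a double bond, while C2-C9 and C7-C4 each drop to a single bond. C3 and C6 are the methylene ends of the chain, and the methyl and formyl groups stand on its middle double bond, C9-C7. One set of geometries, optimised at B3LYP-D3(BJ)/def2-SVP, serves both levels; the energies are electronic, in the gas phase; each reaction energy is taken between the separate, relaxed molecules of the two sides. This step's reaction energy reads 9.3 kcal/mol at B3LYP/def2-SVP and 18.0 kcal/mol at B3LYP-D3(BJ)/def2-SVP; the shift is +8.7 kcal/mol. Among the 137 steps counted for this class, the same change of level shifts the reaction energy by +8.9 kcal/mol in the median, by +8.4 kcal/mol to +9.9 kcal/mol in eight of ten; this step is among those counted and lies inside that span. For a further step in this class, the class's rule gives that step's reaction energy at B3LYP-D3(BJ)/def2-SVP as the one at B3LYP/def2-SVP plus 8.9 kcal/mol, allowing 1.0 kcal/mol, that span's farthest reach from its median; it is the shift's spread that the margin measures: how near either level comes to the true value is another matter. For this step the rule yields 9.3 kcal/mol plus 8.9 kcal/mol, that is 18.2 kcal/mol; the value computed at B3LYP-D3(BJ)/def2-SVP is 18.0 kcal/mol; the two values lie 0.2 kcal/mol apart, inside the margin. On the same geometries the more reliable ωB97M-V/def2-TZVP gives this step a reaction energy of +26.4 kcal/mol.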